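Which groups sit on the reacting atoms? The step as drawn is `O=[c:3]1[o:7][n:5][c:2](-[c:4]2ccc(-c3c(F)c(F)c(F)c(F)c3F)nc2)[o:6]1>>O=[C:3]=[O:7].Fc1c(F)c(F)c(-c2cc[c:4]([N:5]=[C:2]=[O:6])cn2)c(F)c1F`. The step drawn here, read from left to right, is a loss of carbon dioxide from a dioxazolone to an isocyanate (the Lossen type).

The reactant holds a five-membered ring. Its atoms run C3, O7, N5, C2, O6 and back to C3. C3 stands between O6 and O7 and carries a carbonyl oxygen outside the ring. N5 has O7 and C2 as its neighbours and carries no further group. C2 stands between N5 and O6, and its one substituent is a pyridine ring, attached through C4. C4 lies opposite the pyridine carbon that bears a pentafluorophenyl group, and that carbon is next to the pyridine nitrogen.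

What stands on the product side? There are two molecules. One is carbon dioxide, made up of C3, O7 and the carbonyl oxygen that C3 carries in the reactant. The other is the isocyanate, in which C4 of the pyridine ring bears N5, and N5, C2 and O6 form a chain with a double bond on either side of C2.

Which bonds are new, and which are gone? C4-N5 is the one new bond. Three bonds break: C4-C2, N5-O7 and C3-O6. C4-C2 joins the five-membered ring to the pyridine, and the other two lie in that ring. C4 passes from C2 to N5. C2-O6 rises to a double bond, and O7-C3 rises to a double bond as well.

Both levels are run on one set of geometries, from B3LYP-D3(BJ)/def2-SVP; reaction energies are differences between the separate, relaxed molecules of the two sides; all energies are electronic energies in the gas phase. At B3LYP-D3(BJ)/def2-SVP this step's reaction energy is -42.6 kcal/mol; at B3LYP-D3(BJ)/def2-TZVP it is -46.3 kcal/mol; that is a shift of -3.7 kcal/mol. For this class (256 counted steps), the median shift is -3.9 kcal/mol, with eight of ten between -4.5 kcal/mol and -3.5 kcal/mol; this step, one of those counted, lies inside that span. Given a further step of the class, the class's rule gives that step's reaction energy at B3LYP-D3(BJ)/def2-TZVP as the one at B3LYP-D3(BJ)/def2-SVP less 3.9 kcal/mol, usually to within 0.6 kcal/mol, as far as that span reaches from the median; it is the shift's spread that the margin measures: how near either level comes to the true value is another matter. Worked on this step, -42.6 kcal/mol less 3.9 kcal/mol makes -46.5 kcal/mol, where B3LYP-D3(BJ)/def2-TZVP gives -46.3 kcal/mol; the difference, 0.2 kcal/mol, is inside the margin.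

How often such an estimate holds was counted on some computed cases of the class; for further cases it may hold less often.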